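`Cc1ccc(/[CH:6]=[CH:3]/[O:1][CH2:9][CH:4]=[CH2:7])cc1`

The bond C6-C7 has to form and the bond O1-C9 has to break. In the starting ether `Cc1ccc(/[CH:6]=[CH:3]/[O:1][CH2:9][CH:4]=[CH2:7])cc1`, O1 carries two carbon arms. One arm runs from C3 to C6, these two joined by a double bond, and C6 bears the para-tolyl ring. The other arm runs from C9 through C4 to the terminal methylene carbon C7, with the double bond between C4 and C7.

What happens to the bonds in between? C3-O1 rises to a double bond and C9-C4 rises to a double bond. C6-C3 drops to a single bond and C4-C7 drops to a single bond. The result is `[CH2:9]=[CH:4][CH2:7][C@@H:6]([CH:3]=[O:1])c1ccc(C)cc1`, an aldehyde with C3 as its carbonyl carbon. C6 now carries four different groups: hydrogen, the tolyl ring, the aldehyde carbon C3 and the methylene carbon C7 of the allyl chain.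

Is there a choice in which bonds change? There is none: both paths run the same reaction, `Cc1ccc(/[CH:6]=[CH:3]/[O:1][CH2:9][CH:4]=[CH2:7])cc1>>Cc1ccc([C@@H:6]([CH2:7][CH:4]=[CH2:9])[CH:3]=[O:1])cc1`. At the transition state the reacting atoms form a ring of six atoms. Walking round it, the links go from O1 to C3, from C3 to C6, across the forming contact from C6 to C7, from C7 to C4, from C4 to C9, and across the breaking contact back to O1. The paths go by the name of that ring's shape: chair on the one, boat on the other. Three matters are open. Where does each transition state stand between reactant and product? How high is each barrier? And how far has each of the two bonds come when the ring is at its saddle point?

The position comes first. For the bonds and atoms of the ring, the charges are IAO charges and the bond orders are of Wiberg's kind, in the IAO basis, at B3LYP-D3(BJ)/def2-SVP. Placed along the way from reactant to product, the transition state is central in both paths.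

Next, how does the product stand against the reactant on each path? Energies enter here, and energies are given in electronic energy at ωB97M-V/def2-TZVP//B3LYP-D3(BJ)/def2-SVP in the gas phase, unless something else is named, and a barrier is counted from the reactant at its lowest located minimum. In the calculation, the reaction energy in electronic energy between the separate, relaxed molecules of the two sides at ωB97M-V/def2-TZVP//B3LYP-D3(BJ)/def2-SVP in the gas phase on the boat path, -16.6 kcal/mol, and that on the chair path, -16.6 kcal/mol, are about the same.

How high does each path go on its way through its ring? The chair path and the boat path share their reactant, and each comes to a barrier of its own. Going from the boat path to the chair path lowers the barrier in electronic energy above the reactant at its lowest located minimum at ωB97M-V/def2-TZVP//B3LYP-D3(BJ)/def2-SVP in the gas phase by 4.7 kcal/mol, from 36.2 kcal/mol to 31.5 kcal/mol. On this comparison, the chair path is favoured over the boat path, of the paths computed.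

What differs between the two transition states? Several quantities can be set side by side, and some of them can be cleared away at once. The two paths are about the same in the mean share of their change in bond order that the two forming and breaking bonds have made, the charge on C6, the charge on O1, the charge on C9 and the charge on C7, all at the transition state.

How evenly do the changes in the ring run on each path? The synchronicity at the boat transition state, 0.57, is smaller than that at the chair transition state, 0.66.

Which of the two bonds has come further at each saddle point? The forming contact and the breaking contact are the pair to look at, taken in one ring and then in the other. At the chair transition state, C6-C7 is less advanced than O1-C9. Turning to the second shape, at the boat transition state, O1-C9 is further along than C6-C7.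

One comparison remains, with the energies taken from the method that gave the geometries: the barrier in electronic energy above the reactant at its lowest located minimum at B3LYP-D3(BJ)/def2-SVP in the gas phase on the boat path, 29.9 kcal/mol, is higher than that on the chair path, 26.5 kcal/mol.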